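`CC[C:9]#[N+:3][CH2-:5].C[C:6]#[C:4]c1cccnc1`

Ethyl group on C9, methylene end on C5, N3 between those two; methyl group on C6, pyridine ring on C4, all as drawn in `CC[C:9]#[N+:3][CH2-:5].C[C:6]#[C:4]c1cccnc1>>CC[C:9]1=[N:3][CH2:5][C:4](c2cccnc2)=[C:6]1C`. On the left N3 carries a formal positive charge and C5 a formal negative charge, and the product as drawn shows neither charge. Two bonds form, C9-C6 and C5-C4. C6-C4 and C9-N3 are each drawn triple on the left and double on the right. The product carries a five-membered ring holding the nitrogen N3, with the pyridine ring still on C4, the methyl group still on C6 and the ethyl group still on C9. The step drawn here, read from left to right, is a 1,3-dipolar cycloaddition of a nitrile ylide to an alkyne.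

What is open: how high is the barrier, what is the reaction energy, and how far do these numbers differ from one level to the next? The saddle point and the minima on both sides were optimised at B3LYP-D3(BJ)/def2-SVP, and every other level here is a single point on those geometries. The level here is B3LYP-D3(BJ)/def2-SVP in the gas phase and the kind of energy electronic energy, save where another is named; a barrier is measured from the separated molecules.

The starting number is a barrier of 5.8 kcal/mol above the separated molecules, in electronic energy at B3LYP-D3(BJ)/def2-SVP in the gas phase. Across the step as a whole, the calculation arrives at a -90.9 kcal/mol reaction energy between the separate, relaxed molecules of the two sides, in electronic energy at B3LYP-D3(BJ)/def2-SVP in the gas phase.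

Two levels differ from the geometry's level in basis set alone, and I take them one at a time. One of them brings a barrier of 4.4 kcal/mol above the separated molecules, in electronic energy at B3LYP-D3(BJ)/6-31G(d)//B3LYP-D3(BJ)/def2-SVP in the gas phase. Beside that stands a -94.4 kcal/mol reaction energy between the separate, relaxed molecules of the two sides, in electronic energy at B3LYP-D3(BJ)/6-31G(d)//B3LYP-D3(BJ)/def2-SVP in the gas phase. Set against B3LYP-D3(BJ)/def2-SVP, B3LYP-D3(BJ)/6-31G(d)//B3LYP-D3(BJ)/def2-SVP lowers the barrier, counted from the separated molecules, by 1.4 kcal/mol, both in electronic energy in the gas phase.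

The other one has a barrier of 7.6 kcal/mol above the separated molecules, in electronic energy at B3LYP-D3(BJ)/def2-TZVP//B3LYP-D3(BJ)/def2-SVP in the gas phase. Its partner number is a -85.3 kcal/mol reaction energy between the separate, relaxed molecules of the two sides, in electronic energy at B3LYP-D3(BJ)/def2-TZVP//B3LYP-D3(BJ)/def2-SVP in the gas phase. Set against B3LYP-D3(BJ)/def2-SVP, B3LYP-D3(BJ)/def2-TZVP//B3LYP-D3(BJ)/def2-SVP raises the barrier, counted from the separated molecules, by 1.8 kcal/mol, both in electronic energy in the gas phase.

The remaining two levels share one functional, and it is a different one from that of the geometry's level. What do they give? The level that keeps the geometry's basis set has a barrier of 8.2 kcal/mol above the separated molecules, in electronic energy at ωB97X-D/def2-SVP//B3LYP-D3(BJ)/def2-SVP in the gas phase. Beside that stands a -99.2 kcal/mol reaction energy between the separate, relaxed molecules of the two sides, in electronic energy at ωB97X-D/def2-SVP//B3LYP-D3(BJ)/def2-SVP in the gas phase. Set against B3LYP-D3(BJ)/def2-SVP, ωB97X-D/def2-SVP//B3LYP-D3(BJ)/def2-SVP raises the barrier, counted from the separated molecules, by 2.4 kcal/mol, both in electronic energy in the gas phase.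

The final level, with a basis set of its own, shows a barrier of 9.1 kcal/mol above the separated molecules, in electronic energy at ωB97X-D/6-311+G(d,p)//B3LYP-D3(BJ)/def2-SVP in the gas phase. Its partner number is a -95.9 kcal/mol reaction energy between the separate, relaxed molecules of the two sides, in electronic energy at ωB97X-D/6-311+G(d,p)//B3LYP-D3(BJ)/def2-SVP in the gas phase. Set against B3LYP-D3(BJ)/def2-SVP, ωB97X-D/6-311+G(d,p)//B3LYP-D3(BJ)/def2-SVP raises the barrier, counted from the separated molecules, by 3.3 kcal/mol, both in electronic energy in the gas phase.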